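A: The problem as set. Take the step `C[N:4]([C:3](C)=O)[C:7](C)=[C:9]=N>>[H]/N=[C:9]([C:3](C)=O)/[C:7](C)=[N:4]/C`, in which an acetyl group changes its place within one molecule. How high is the barrier, and where does the transition state lie between the two sides? The convention for the answer: unless something else is named, an energy here is an electronic energy at B3LYP-D3/TZVP in the gas phase, and a barrier is counted from the reactant as the data set optimised it on its own. Bond orders and charges are ours, at B3LYP-D3(BJ)/def2-SVP on the geometries of the RGD1 data set; the energies are that set's own, at B3LYP-D3/TZVP; the set assigned the saddle point to this reaction with a trained classifier, and it reports no path followed from it at a DFT level. The data set lists this step in the opposite direction: the side told here as the reactant is the one that it lists as the product, and the barrier told here is counted from the data set's own energies of the saddle point and of that side.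

B: Read the structures to me before anything else.

A: In the reactant N4 carries a methyl group, the acetyl carbon C3 and the carbon C7. C7 bears a methyl group and is drawn with a double bond to C9, and C9 has a second double bond to a terminal nitrogen. In the product C3 is bonded to C9, and N4 keeps only its methyl group and C7.

B: Which bonds change, then?

A: C3-N4 breaks and C9-C3 forms. In the drawings C9-C7 drops to a single bond and C7-N4 rises to a double bond. The reacting atoms N4, C7, C9 and C3 make a ring of four atoms at the transition state.

B: What would one say about the barrier from the drawings alone?

A: The forecaster reasoned that a four-membered ring is costly and that the amide would give up its delocalisation. It reasoned also that C9 should act as a nucleophilic carbon, and that a strong driving force should pull the barrier down. It therefore expected a barrier under that of plain alkyl shifts.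

B: And what does the calculation give?

A: The calculation gives a barrier of 47.4 kcal/mol in electronic energy at B3LYP-D3/TZVP in the gas phase (above the reactant as the data set optimised it on its own). On the barrier: the blind forecast of 28.0 kcal/mol for the barrier in electronic energy at B3LYP-D3/TZVP in the gas phase (above the reactant as the data set optimised it on its own) lies 19.4 kcal/mol under the calculated value.

B: How do the two sides compare in energy?

A: For that the calculation gives a reaction energy in electronic energy at B3LYP-D3/TZVP in the gas phase (between the molecules of the two sides, each as the data set optimised it on its own) that comes to -3.3 kcal/mol. At this level the calculation shows a weaker driving force than was forecast. For the way back it gives a reverse barrier in electronic energy at B3LYP-D3/TZVP in the gas phase (above the product as the data set optimised it on its own) that comes to 50.7 kcal/mol.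

B: Now the geometry at the saddle point. What was pictured there?

A: The forecaster pictured the acetyl carbon pyramidalising between its two partners. It expected the bond to nitrogen to be well stretched but not severed, and it expected the new bond to carbon to be still long.

B: And the distances?

A: The saddle point shows 1.54 Å for C3-N4 and 2.36 Å for C9-C3 at the transition state. On the breaking bond: the forecast of 1.85 Å for C3-N4 is 0.31 Å longer than the calculated value. On the forming bond: the forecast of 2.05 Å for C9-C3 is 0.31 Å shorter than the calculated value.

B: Distances are one measure. What do the bond orders say?

A: A word on definitions: charges are IAO charges and bond orders are Wiberg bond orders in the IAO basis, at B3LYP-D3(BJ)/def2-SVP on the data set's geometries. The calculation gives a bond order of 0.79 for C3-N4 at the transition state and a bond order of 0.22 for C9-C3. On how far each has come: C3-N4 stands at 30% of its change in bond order, and C9-C3 stands at 21% of its change in bond order.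

B: And the two bonds of the frame that only change their order?

A: There the calculation gives a bond order of 1.19 for C9-C7 and a bond order of 1.50 for C7-N4.

B: Where does the charge sit on the three atoms that exchange the acetyl group?

A: The calculation puts 0.42 e on C3, -0.18 e on C9 and -0.10 e on N4.

B: That leaves the second part of the question, the position of the transition state.

A: For the pair of bonds: the two forming and breaking bonds have made 26% of their change in bond order on average. On the position itself: the saddle point is early.

The answer: a barrier of 47.4 kcal/mol in electronic energy at B3LYP-D3/TZVP in the gas phase (above the reactant as the data set optimised it on its own); an early transition state.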